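`C1C[N+:9]([O-:3])=[CH:6]C1.C[N:5]=[CH2:1]`

The ring in which the bonds change has five atoms, C6, N9, O3, N5 and C1, and I read them off the step as drawn: `C1C[N+:9]([O-:3])=[CH:6]C1.C[N:5]=[CH2:1]>>C[N:5]1[O:3][N:9]2CCC[C@H:6]2[CH2:1]1`. As drawn, from left to right, this step is a 1,3-dipolar cycloaddition of a nitrone to an imine. This way round is computed here as a rival to the other one; whether partners of these two kinds take it in an experiment is not said here.

I take the left side. The nitrone `[O-:3][N+:9]1=[CH:6]CCC1` is a five-membered ring. N9 sits in that ring with a formal positive charge, carries O3 with a formal negative charge, and is double-bonded to C6. The imine `[CH2:1]=[N:5]C` has N5 double-bonded to C1, and N5 carries a methyl group.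

Now the right side. C6-C1 forms. O3-N5 forms. C6-N9 drops to a single bond. C1-N5 drops to a single bond. O3-N9 is drawn single on both sides. O3 ends up bonded to N9 and to N5, and the two formal charges are gone. That settles the connectivity, and I move on. The saddle point between these two sides is endo, with the methyl group on N5 pointing to the side of N9.

Three questions remain. How high is that saddle point? Does its height stay the same when only the level changes on the same geometries? Where does the path end?

An energy needs a convention, so I fix one now. Barriers are counted from the separated molecules; unless something else is named they are given in electronic energy, in the gas phase, at ωB97M-V/def2-TZVP//B3LYP-D3(BJ)/def2-SVP. For this saddle point, the calculation finds a barrier in electronic energy above the separated molecules at ωB97M-V/def2-TZVP//B3LYP-D3(BJ)/def2-SVP in the gas phase that comes to 25.5 kcal/mol. I keep that as my reference.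

Next I hold the geometries still and change only the level. Side by side, the barrier in electronic energy above the separated molecules in the gas phase, always with the saddle point and the minima on both sides as optimised at B3LYP-D3(BJ)/def2-SVP, comes to 18.8 kcal/mol at B3LYP-D3(BJ)/def2-SVP, 18.5 kcal/mol at B3LYP-D3(BJ)/6-31G(d), 25.3 kcal/mol at M06-2X/6-311+G(d,p) and 25.5 kcal/mol at ωB97M-V/def2-TZVP.

I take the comparisons one at a time, each against the level that gave the geometries. Set against B3LYP-D3(BJ)/def2-SVP, B3LYP-D3(BJ)/6-31G(d)//B3LYP-D3(BJ)/def2-SVP moves the barrier, counted from the separated molecules, by 0.3 kcal/mol, which counts as about the same, both in electronic energy in the gas phase. I go on to the second comparison. Set against B3LYP-D3(BJ)/def2-SVP, M06-2X/6-311+G(d,p)//B3LYP-D3(BJ)/def2-SVP raises the barrier, counted from the separated molecules, by 6.5 kcal/mol, both in electronic energy in the gas phase.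

That leaves the end of the path, the ring closed in the product `CN1C[C@@H]2CCCN2O1`. The path carries a 14.0 kcal/mol reaction energy in electronic energy between the minima at the two ends of the path at B3LYP-D3(BJ)/def2-SVP in the gas phase. It also carries an 8.0 kcal/mol reaction energy in electronic energy between the minima at the two ends of the path at ωB97M-V/def2-TZVP//B3LYP-D3(BJ)/def2-SVP in the gas phase.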